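What does it take to close the ring in `CC(C)/[CH:2]=[S+:7]/[O-:6].C/[CH:5]=[CH:3]/c1ccoc1>>CC(C)[C@H:2]1[S:7][O:6][C@@H:3](c2ccoc2)[C@@H:5]1C`?

Start with the bonds. Two bonds form, C2-C5 and O6-C3, and no bond breaks outright. C2-S7 drops to a single bond, and C5-C3 drops to a single bond.

Now look at where those atoms sit. The one partner is `CC(C)/[CH:2]=[S+:7]/[O-:6]`, a chain of three atoms running C2, S7, O6. C2 carries an isopropyl group and one hydrogen and is joined to S7 by a double bond, while S7 holds O6 by a single bond. As drawn, S7 bears a formal plus and O6 a formal minus. The two ends of that chain are C2 and O6.

The other partner is `C/[CH:5]=[CH:3]/c1ccoc1`, an alkene. C5 and C3 share its double bond, and each of them carries one hydrogen. C5 also carries a methyl group, and C3 carries a furan ring, attached through a ring carbon that has no bond to the furan oxygen. The furan ring and the methyl group stand on the drawing unchanged on both sides of the arrow.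

Pair the ends of the chain with the alkene carbons: C2 goes with C5, and O6 goes with C3. Each partner thus offers two atoms to the new bonds. S7 gains no new neighbour and stays bonded to C2 and O6.

Then walk around the product, `CC(C)[C@H:2]1[S:7][O:6][C@@H:3](c2ccoc2)[C@@H:5]1C`: C2, S7, O6, C3, C5 and back to C2. That is a ring of five atoms, with sulfur and oxygen side by side, and the product as drawn carries no formal charges. C2, C3 and C5 are drawn as stereocentres.

The calculation treats this as one step with one saddle point: there the reacting atoms form a ring of five atoms, and its shape is exo. So how high is that saddle point?

No structure was relaxed in a solvent: each number there rests on single points at the gas-phase geometries and is set against the gas phase; energies are electronic, at B3LYP-D3(BJ)/def2-SVP, the barrier counted from the complex of the two partners; 0.5 kcal/mol or less counts as about the same.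

The calculation finds a barrier of 11.5 kcal/mol in the gas phase.

For acetonitrile, the conductor-like model lowers the barrier by 0.8 kcal/mol; SMD lowers it by 1.1 kcal/mol.

For toluene, the conductor-like model lowers the barrier by 0.5 kcal/mol; SMD lowers it by 0.3 kcal/mol: both count as about the same as in the gas phase.

In the conductor-like model the barrier comes out about the same in acetonitrile and in toluene: 0.3 kcal/mol apart.

Charges are IAO charges.

The labelled atoms are C2, S7 and O6 of the one partner and C3 and C5 of the other; at them C2-C5 and O6-C3 form, C2-S7 and C5-C3 drop to a single bond, and S7-O6 is drawn as a single line on both sides.

At the transition state the labelled atoms bear 0.34 e less charge, signs aside, than at the reactant end of the path.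

In every 100 steps computed alike whose labelled atoms bear over 0.10 e less charge, signs aside, at the transition state, acetonitrile in the conductor-like model lowers the barrier in 31, raises it in 34 and leaves it about the same in 35: this step belongs to the 31 with the lower barrier; in SMD acetonitrile lowers this step's barrier. Endo and exo go by the alkene's methyl group here, and not by its aryl group. On the same geometries the more reliable ωB97M-V/def2-TZVP gives this step a gas-phase barrier of 19.3 kcal/mol.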